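`CO[C:8]1=[CH:6][C@H:5](C)[C:1](=O)[O:9][CH2:4]1`

A methoxy group sits on C8, one end of the ring double bond, while a methyl group and one hydrogen sit on C5, a stereocentre as drawn, next to the carbonyl carbon C1. The reactant is `CO[C:8]1=[CH:6][C@H:5](C)[C:1](=O)[O:9][CH2:4]1`, and the whole step is `CO[C:8]1=[CH:6][C@H:5](C)[C:1](=O)[O:9][CH2:4]1>>CO[C:8](/[CH:6]=[CH:5]\C)=[CH2:4].O=[C:1]=[O:9]`. The step drawn here, read from left to right, is a retro-hetero-Diels-Alder loss of carbon dioxide from a 3,6-dihydro-2-pyranone to a diene.

The reactant is a single six-membered ring, and its atoms run in the sequence C8, C6, C5, C1, O9, C4. It is a cyclic ester: C1 carries the carbonyl oxygen and is joined to O9 on one side and to C5 on the other. O9 is joined in turn to C4, a methylene carbon with two hydrogens, and C4 is joined to C8. C6 bears one hydrogen and is the other end of the ring double bond.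

Two ring bonds break: C5-C1 and C4-O9. These two bonds flank the C1-O9 link, so C1 and O9 leave the ring as one fragment, with the carbonyl oxygen still on C1. The other four ring atoms, C4, C8, C6 and C5, stay joined as an open chain. Along that chain, C6-C8 drops to a single bond, while C5-C6 and C8-C4 each rise to a double bond. In the fragment, O9-C1 rises to a double bond.

The small product is carbon dioxide, `O=[C:1]=[O:9]`, in which C1 bears two doubly bonded oxygens. The other product is the open-chain diene `[CH2:4]=[C:8](/[CH:6]=[CH:5]\C)OC`: C4 is now a terminal methylene, C8 still bears the methoxy group, and the methyl group on C5 stands cis to C8 across the new double bond.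

B3LYP-D3(BJ)/def2-SVP, gas phase, for energies, geometries and harmonic frequencies alike; in this class one molecule passes through the saddle point, and both barriers count from the reactant at its lowest located minimum. The energy that vibrations keep at absolute zero, the zero-point energy, differs between starting point and saddle point: that difference is added. The barrier goes from 49.2 kcal/mol in electronic energy to 46.4 kcal/mol with zero-point energy: by -2.8 kcal/mol. Four in five of 491 counted reactions of the class show a correction from -2.8 kcal/mol to -2.1 kcal/mol, median -2.5 kcal/mol. Among these reactions a correction of -2.5 kcal/mol brought the electronic barrier to the one with zero-point energy, within a margin of 0.4 kcal/mol, in at least four cases in five. Here: 46.7 kcal/mol with the median correction, 46.4 kcal/mol by the calculation: 0.3 kcal/mol apart, inside the margin.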